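As drawn, one carbon carries a hydroxyl group and an ethyl group, and the next carbon carries two methyl groups and an aldehyde group: `C[CH2:9][C@@H:6](O)[C:4](C)(C)[CH:3]=O>>C[C:4](C)=[CH:6]O.C[CH2:9][CH:3]=O`. What changes in this step is this: a carbon-carbon bond forms, two carbon-carbon bonds break and a carbon-carbon single bond becomes a double bond; the class of this step holds steps that start from one molecule, taken from two public data sets and computed anew, that share one pattern of such changes with it. The sorting looks at the changing bonds and at which of them share an atom, at nothing beyond in the molecule; the members hold up to 10 non-hydrogen atoms. The starting material is a single open-chain hydroxy aldehyde. C3 is the aldehyde carbon, bearing its oxygen and one hydrogen, and it is joined to C4. C4 is a quaternary carbon: besides C3 and C6 it bears two methyl groups. C6 is a stereocentre as drawn, bearing the hydroxyl group, one hydrogen and the ethyl group, which is attached through its methylene carbon C9. C6-C9 breaks and C9-C3 forms. C4-C3 breaks, and C4-C6 rises to a double bond. At the saddle point the reacting atoms C3, C4, C6 and C9 form a ring of four atoms. Two molecules result: propanal, whose C3 now bears the ethyl group in place of C4, and an enol, whose new double bond has two methyl groups on C4 and the hydroxyl group and one hydrogen on C6. In this class one molecule passes through the saddle point; its barriers here are measured from the minimum at the reactant end of the path, at B3LYP-D3(BJ)/def2-SVP, gas phase, on that level's own geometries and harmonic frequencies. Vibrations keep half a quantum each even at absolute zero: the zero-point energy; its change on the way to the saddle point goes into the barrier. For this step the calculation gives 75.7 kcal/mol in electronic energy and 73.3 kcal/mol with zero-point energy: its correction is -2.4 kcal/mol. Four in five of 406 counted steps of the class show a correction from -3.8 kcal/mol to -2.0 kcal/mol, median -2.8 kcal/mol; this step's correction lies inside that range. To estimate a further step of this class, take 2.8 kcal/mol off its electronic barrier and expect to be within 1.0 kcal/mol, as for at least four in five counted steps. Here: 75.7 kcal/mol less 2.8 kcal/mol leaves 72.9 kcal/mol, against 73.3 kcal/mol computed: 0.4 kcal/mol apart, inside the margin.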